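Which bonds change in the step `Fc1cccc([C:3]#[N+:8][S-:7])c1.CC(C)(C)[C:1]#[CH:9]>>CC(C)(C)[c:1]1[c:3](-c2cccc(F)c2)[n:8][s:7][cH:9]1`, and how high is the barrier that it has to pass?

C3-C1 and S7-C9 have to be made, and no bond has to be broken outright: C3-N8 and C1-C9 remain, and the order of each goes down from the triple bond drawn in the reactant to a bond of the new ring. The left-hand reactant is a nitrile sulfide. C3 carries a fluorophenyl ring with the fluorine meta to C3, C3 is triply bonded to N8, N8 bears a formal plus charge, and S7, bonded to N8, bears a formal minus charge. So the chain C3, N8, S7 has three atoms, and its two ends are a carbon and a sulfur. The other reactant is a terminal alkyne: C1 carries the tert-butyl group, and C9 carries the one hydrogen. The drawn product tells which end meets which: C3 bonds to C1, and S7 bonds to C9. The tert-butyl group on C1 thus stands beside the fluorophenyl ring on C3, and C9 with its hydrogen is the ring carbon bonded to sulfur. Reading round the product gives S7, N8, C3, C1, C9 and back to S7. That is a ring of five atoms. N8 stays bonded to S7, and both formal charges are gone in the product as drawn. Both new bonds belong to this one step, a cycloaddition of the two reactants. The bonds that change lie at C1, C3, N8, S7 and C9 alone; the fluorophenyl ring and the tert-butyl group are carried along as drawn.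

No structure was relaxed in a solvent: each number there rests on single points at the gas-phase geometries and is set against the gas phase; energies are electronic, at B3LYP-D3(BJ)/def2-SVP, the barrier counted from the complex of the two partners; 0.5 kcal/mol or less counts as about the same. The saddle point in question lies between the complex of the two reactants and the ring of the product. For the closing of this ring, the calculation finds a barrier of 20.9 kcal/mol in the gas phase. C3, C1, S7 and C9 are the four atoms at which new bonds form. Acetonitrile raises the barrier by 1.2 kcal/mol in the conductor-like model and raises it by 1.6 kcal/mol in SMD. The sulfur S7 is the one atom of its kind in the step. Toluene raises the barrier by 0.6 kcal/mol in the conductor-like model and raises it by 1.1 kcal/mol in SMD. The fluorine stays on its carbon of the aryl ring from reactant to product. Of the two solvents in the conductor-like model, acetonitrile gives the higher barrier, by 0.6 kcal/mol. The charges are IAO charges. The labelled atoms are, as drawn, C3, N8 and S7 of the nitrile sulfide and C1 and C9 of the alkyne: C3-C1 and S7-C9 form at them, and the order of C3-N8 and of C1-C9 goes down. The labelled atoms bear about as much charge, whatever its sign, at the transition state as at the reactant end of the path. Of every 100 steps computed alike whose labelled atoms bear about as much charge, signs aside, at the transition state, acetonitrile in the conductor-like model lowers the barrier in 46, leaves it about the same in 36 and raises it in 18: this step is one of the 18 with the higher barrier; in SMD acetonitrile raises this step's barrier.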